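Look at the two partners as a bench chemist does. In `[O-:7][N+:9]1=[CH:5]CCC1`, a five-membered ring holds N9 with a positive formal charge, and N9 carries O7 with a negative formal charge. N9 is also double-bonded to C5, a ring carbon with one hydrogen. In `COC(=O)[C:1]#[N:4]`, C1 carries the ester group and is triple-bonded to N4. The change as drawn is `C1C[N+:9]([O-:7])=[CH:5]C1.COC(=O)[C:1]#[N:4]>>COC(=O)[C:1]1=[N:4][C@H:5]2CCC[N:9]2[O:7]1`.

As drawn, from left to right, this step is a 1,3-dipolar cycloaddition of a nitrone to a nitrile.

From the drawing, two bonds form: C5-N4 and O7-C1. C5-N9 drops to a single bond, and C1 and N4 remain joined by a double bond in the product. The product has a new five-membered ring of C1, N4, C5, N9 and O7, which shares C5 and N9 with the old ring.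

When someone quotes me the barrier for this step, what exactly am I being told? How far does the figure move with each thermal term? How far does it move with the electronic method?

Energies are given in electronic energy at ωB97M-V/def2-TZVP//B3LYP-D3(BJ)/def2-SVP in the gas phase, unless something else is named, and a barrier is counted from the separated molecules. The plain starting figure from the calculation is a 5.8 kcal/mol barrier in electronic energy above the separated molecules at ωB97M-V/def2-TZVP//B3LYP-D3(BJ)/def2-SVP in the gas phase.

Now take the kinds of energy in turn. With the vibrational ground state counted in, the step shows a 7.2 kcal/mol barrier in electronic energy with zero-point energy above the separated molecules at ωB97M-V/def2-TZVP//B3LYP-D3(BJ)/def2-SVP in the gas phase. At the geometry's own method, going from electronic energy to electronic energy with zero-point energy at B3LYP-D3(BJ)/def2-SVP in the gas phase raises the barrier, counted from the separated molecules, by 1.4 kcal/mol.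

The enthalpy of activation is the heat content of the saddle point minus that of the separated molecules, thermal terms included. Here the step shows a 6.6 kcal/mol barrier in enthalpy above the separated molecules at ωB97M-V/def2-TZVP//B3LYP-D3(BJ)/def2-SVP in the gas phase. A matching comparison reads like this: going from electronic energy to enthalpy at B3LYP-D3(BJ)/def2-SVP in the gas phase moves the barrier, counted from the separated molecules, by 0.8 kcal/mol, which counts as about the same.

Free energy is the figure I usually plan around, and the step comes out at a 19.6 kcal/mol barrier in free energy (harmonic, 1 atm) above the separated molecules at ωB97M-V/def2-TZVP//B3LYP-D3(BJ)/def2-SVP in the gas phase. Going from electronic energy to free energy (harmonic, 1 atm) at B3LYP-D3(BJ)/def2-SVP in the gas phase raises the barrier, counted from the separated molecules, by 13.8 kcal/mol. A different treatment of the low modes gives a 20.5 kcal/mol barrier in free energy (low modes after Grimme, 1 atm) above the separated molecules at ωB97M-V/def2-TZVP//B3LYP-D3(BJ)/def2-SVP in the gas phase. Back with the harmonic treatment, a switch of standard state gives a 17.7 kcal/mol barrier in free energy (harmonic, 1 M) above the separated molecules at ωB97M-V/def2-TZVP//B3LYP-D3(BJ)/def2-SVP in the gas phase. The same switch with the other low-mode treatment gives an 18.6 kcal/mol barrier in free energy (low modes after Grimme, 1 M) above the separated molecules at ωB97M-V/def2-TZVP//B3LYP-D3(BJ)/def2-SVP in the gas phase.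

Next, keep the structures and swap the electronic method. On the geometries optimised at B3LYP-D3(BJ)/def2-SVP, the saddle point's and those of the minima on both sides, the barrier in electronic energy above the separated molecules in the gas phase comes to 4.0 kcal/mol at B3LYP-D3(BJ)/def2-SVP, 3.7 kcal/mol at M06-2X/6-31G(d), 7.9 kcal/mol at ωB97X-D/6-311+G(d,p) and 5.8 kcal/mol at ωB97M-V/def2-TZVP. In electronic energy in the gas phase, the change from B3LYP-D3(BJ)/def2-SVP to M06-2X/6-31G(d)//B3LYP-D3(BJ)/def2-SVP moves the barrier, counted from the separated molecules, by 0.3 kcal/mol, which counts as about the same. In electronic energy in the gas phase, the change from B3LYP-D3(BJ)/def2-SVP to ωB97X-D/6-311+G(d,p)//B3LYP-D3(BJ)/def2-SVP raises the barrier, counted from the separated molecules, by 3.9 kcal/mol.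

Last comes the product. The path closes with a reaction energy of -15.5 kcal/mol in electronic energy between the minima at the two ends of the path at B3LYP-D3(BJ)/def2-SVP in the gas phase. The step has a reaction energy of -20.0 kcal/mol in electronic energy between the minima at the two ends of the path at ωB97M-V/def2-TZVP//B3LYP-D3(BJ)/def2-SVP in the gas phase.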